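I start with what is drawn. The azide is `CC[N:3]=[N+:2]=[N-:1]`. N3 carries an ethyl group, N2 sits in the middle, and N1 is a bare terminal nitrogen. The alkene is `C[C:8](C1CCC1)=[CH2:5]`. C8 carries a methyl group and a cyclobutyl ring, and C5 is a methylene end. One end of each molecule bears a carbon group, and the other end bears none. I commit to that reading of the drawing.

Two ends meet two ends, and that gives me a fork with two orientations. I write out one of them: `CC[N:3]=[N+:2]=[N-:1].C[C:8](C1CCC1)=[CH2:5]>>CC[N:3]1[N:2]=[N:1][C@@:8](C)(C2CCC2)[CH2:5]1`. Here N3-C5 forms and N1-C8 forms. This is the substituted carbon at terminal nitrogen path, and its product is `CCN1C[C@](C)(C2CCC2)N=N1`. Now I write out the other: `CC[N:3]=[N+:2]=[N-:1].C[C:8](C1CCC1)=[CH2:5]>>CC[N:3]1[N:2]=[N:1][CH2:5][C@@:8]1(C)C1CCC1`. Here N3-C8 forms and N1-C5 forms. This is the substituted carbon at substituted nitrogen path, and its product is `CC[N:3]1[N:2]=[N:1][CH2:5][C@@:8]1(C)C1CCC1`. Each product holds a five-membered ring. N2 stays bonded to both N1 and N3 in each product. On both sides C5-C8 drops to a single bond, and N3-N2 drops to a single bond. The atoms are the same and only the pairing differs.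

Which pairing would one expect from the structures alone? The forecaster reasoned that C5 would be the nucleophilic end of the alkene and that C8, with its two alkyl groups, would best carry positive character. The forecaster reasoned that N3 would be the nucleophilic end of the azide and N1 the electrophilic one. It reasoned that N1 on C5 and N3 on C8 would match nucleophile to electrophile. The forecaster thought that the opposite pairing would be electronically mismatched. It expected the ethyl group near C8 to cost something, and it expected that cost to stay below what the match would save. The forecaster expected that the substituted carbon at substituted nitrogen path would have the lower barrier.

The level is ωB97M-V/def2-TZVP//B3LYP-D3(BJ)/def2-SVP in the gas phase, the energies are given in electronic energy and a barrier is counted from the separated molecules, unless something else is named. The blind forecast that the substituted carbon at substituted nitrogen path would have the lower barrier does not hold: the barrier in electronic energy above the separated molecules at ωB97M-V/def2-TZVP//B3LYP-D3(BJ)/def2-SVP in the gas phase on the substituted carbon at terminal nitrogen path, 21.0 kcal/mol, and that on the substituted carbon at substituted nitrogen path, 20.6 kcal/mol, are about the same.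

How far apart do the two barriers lie? The barrier in electronic energy above the separated molecules at ωB97M-V/def2-TZVP//B3LYP-D3(BJ)/def2-SVP in the gas phase of the substituted carbon at substituted nitrogen path and that of the substituted carbon at terminal nitrogen path lie 0.4 kcal/mol apart, which counts as about the same. The substituted carbon at substituted nitrogen path and the substituted carbon at terminal nitrogen path lie too close to name a winner.

I take the products next. The reaction energy in electronic energy between the separate, relaxed molecules of the two sides at ωB97M-V/def2-TZVP//B3LYP-D3(BJ)/def2-SVP in the gas phase on the substituted carbon at terminal nitrogen path, -32.8 kcal/mol, is lower than that on the substituted carbon at substituted nitrogen path, -29.9 kcal/mol.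

Now I go to the saddle points themselves. Charges are IAO charges and bond orders are Wiberg bond orders in the IAO basis, at B3LYP-D3(BJ)/def2-SVP. Where do they stand on the path? The transition state is early in both paths. At each transition state the reacting atoms form a ring of five atoms. The two paths are about the same in the mean share of their change in bond order that the two forming bonds have made and the charge on N1, all at the transition state.

What differs, then? I take the synchronicity. The synchronicity at the transition state of the substituted carbon at substituted nitrogen path, 0.87, is smaller than that at the transition state of the substituted carbon at terminal nitrogen path, 1.00.

Next I ask about the substituted nitrogen. The charge on N3 at the transition state of the substituted carbon at substituted nitrogen path, -0.23 e, is more negative than that at the transition state of the substituted carbon at terminal nitrogen path, -0.20 e.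

The two alkene carbons come next, one path at a time. The substituted carbon at terminal nitrogen path shows -0.26 e on C5 at the transition state of the substituted carbon at terminal nitrogen path and 0.02 e on C8. The substituted carbon at substituted nitrogen path shows -0.31 e on C5 at the transition state of the substituted carbon at substituted nitrogen path and 0.08 e on C8.

One more pair of barriers remains for me to read. The barrier in electronic energy above the separated molecules at B3LYP-D3(BJ)/def2-SVP in the gas phase on the substituted carbon at terminal nitrogen path, 14.6 kcal/mol, and that on the substituted carbon at substituted nitrogen path, 13.6 kcal/mol, are about the same.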